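Which groups sit on or next to the reacting atoms? The drawing tells: `C/[C:7](=[CH:3]\O)[CH2:9][N:2]=O>>C[C:7]1([N:2]=O)[CH:3](O)[CH2:9]1`. The steps of one class all share one pattern of changing bonds between the same elements; in this step a carbon-carbon bond forms, a carbon-nitrogen bond forms, a carbon-nitrogen bond breaks and a carbon-carbon double bond becomes a single bond; the members are steps that start from one molecule, taken from two public data sets and computed anew. The sorting looks at the changing bonds and at which of them share an atom, at nothing beyond in the molecule; the members hold up to 10 non-hydrogen atoms.

In the reactant, `C/[C:7](=[CH:3]\O)[CH2:9][N:2]=O`, C7 is a carbon of the double bond and bears a methyl group. C3, the other end of that double bond, bears a hydroxyl group and one hydrogen. C9 is a methylene carbon attached to C7, and its other bond to a heavy atom runs to N2. N2 is the nitrogen of a nitroso group, with a double bond to its oxygen.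

Which bonds change between these atoms? The C9-N2 bond breaks and the new C9-C3 bond forms. The nitroso nitrogen N2 finds its new carbon in C7, where the new C7-N2 bond forms. C7-C3 drops to a single bond.

What is new in the product, `C[C:7]1([N:2]=O)[CH2:9][CH:3]1O`? It holds a three-membered carbon ring of C7, C3 and C9. C7 now bears the methyl group and the nitroso group, C3 the hydroxyl group and one hydrogen, and C9 two hydrogens.

Counted from the minimum at the reactant end of the path: electronic energies, gas phase, geometries from B3LYP-D3(BJ)/def2-SVP throughout.

60.7 kcal/mol at B3LYP/def2-SVP, 60.1 kcal/mol at B3LYP-D3(BJ)/def2-SVP: this step's barrier moves by -0.6 kcal/mol between the two. That move has a median of -0.7 kcal/mol in its class (182 steps computed alike) and runs from -1.8 kcal/mol to +0.2 kcal/mol in eight of ten: this step lies inside that span. A median move of -0.7 kcal/mol is less than the scatter around it: the allowance counts for more than the median; the barrier at B3LYP-D3(BJ)/def2-SVP of a next step computed alike is estimated by its barrier at B3LYP/def2-SVP with the class's median added, give or take 1.1 kcal/mol: in the class itself that held for eight of ten or more of the steps. This step's own barriers, 60.7 kcal/mol at B3LYP/def2-SVP and 60.1 kcal/mol at B3LYP-D3(BJ)/def2-SVP, differ by 0.6 kcal/mol; once the median is added the distance is 0.1 kcal/mol (the sum: 60.0 kcal/mol): within the allowance. This step is one of the 182 steps counted. B3LYP-D3(BJ)/def2-SVP puts this step's barrier too low: on the same geometries ωB97M-V/def2-TZVP gives 68.5 kcal/mol.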